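`C[C:9](=[O:8])[CH:2]=[C:1]=[O:3].C1CC1[CH:7]=[O:4]>>C[C:9]1=[CH:2][C:1](=[O:3])[O:4][C@H:7](C2CC2)[O:8]1`

`CC(C)O[C:9](=[O:8])[CH:2]=[C:1]=[O:3].C1CC1[CH:7]=[O:4]>>CC(C)O[C:9]1=[CH:2][C:1](=[O:3])[O:4][C@@H:7](C2CC2)[O:8]1`

The two reactions shown share their class: either one, taken from left to right as drawn, is a [4+2] cycloaddition of an alpha-oxoketene with a carbonyl compound to a 1,3-dioxin-4-one.

Apart from the configuration drawn at C7 in the products, which is arbitrary, the single change between the two drawings is the group on C9: a methyl group in the methyl member, and an isopropoxy group, joined through its own oxygen, in the isopropoxy member. On the left-hand side of each reaction stand two molecules. One is the ketene, a chain in which C9 carries O8 and is joined through C2 to C1, with O3 on C1. The other, the same in both members, is an aldehyde whose carbon C7 bears O4, a hydrogen and a cyclopropyl ring. On the right-hand side of each reaction stands one molecule, a six-membered ring holding two oxygen atoms, with a cyclopropyl ring on one ring carbon. The right-hand side has two new bonds that the left-hand side lacks: O8-C7 and C1-O4. No connection between atoms is gone as drawn. O8-C9, C2-C1 and C7-O4, double on the left, each drops to a single bond. C9-C2 rises to a double bond. The changed group sits directly on C9 on both sides, an atom whose bonds change. C9 is a chain carbon on the left and a ring carbon on the right.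

Lower means more negative or less positive, and a lower member is named only where the two differ by more than 1.0 kcal/mol; right-hand side less left-hand side, taken between the separate, relaxed molecules of the two sides: that is either member's reaction energy; the four numbers rest on the structures optimised at B3LYP-D3(BJ)/def2-SVP; the reaction energies compared are electronic ones, for the gas phase.

At M06-2X/def2-TZVP, -31.5 kcal/mol is computed as the reaction energy of the methyl member, -18.2 kcal/mol as that of the isopropoxy member: the methyl member is lower in reaction energy by 13.3 kcal/mol.

The methyl member's reaction energy at ωB97M-V/def2-TZVP amounts to -30.0 kcal/mol, the isopropoxy member's to -17.1 kcal/mol, so that the methyl member lies 12.9 kcal/mol lower.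

The difference, the isopropoxy member's reaction energy less the methyl member's, is what a formal exchange would cost or give: the isopropoxy member's reaction forwards together with the methyl member's backwards.

Putting ωB97M-V/def2-TZVP in place of M06-2X/def2-TZVP shifts the methyl member's reaction energy by +1.5 kcal/mol and the isopropoxy member's by +1.1 kcal/mol; the difference was +13.3 kcal/mol and becomes +12.9 kcal/mol: a change of 0.4 kcal/mol.

The count for this class covers 828 pairs built from 470 reactions: 0.3 kcal/mol is the median size of a difference's change, 1.9 kcal/mol that of a reaction energy's shift; in eight pairs out of ten the change is 0.5 kcal/mol or less; of 571 pairs with a lower member at M06-2X/def2-TZVP, that member is still the lower at ωB97M-V/def2-TZVP in 531, the other one in none, and the call is too close in 40; this pair is one of the pairs counted for the class.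

For a pair of the class that was not counted, take the difference at ωB97M-V/def2-TZVP to be its value at M06-2X/def2-TZVP: within 0.5 kcal/mol of that value eight times out of ten; the lower member stays the lower in 531 of 571 pairs that can be ranked; for a single reaction energy the median shift is 1.9 kcal/mol: at least twice a difference's 0.3 kcal/mol; the accuracy of either level is not what these counts test.

Carried over unchanged, this pair's difference would be off by 0.4 kcal/mol, within the 0.5 kcal/mol allowed; at M06-2X/def2-TZVP as at ωB97M-V/def2-TZVP, the lower reaction energy belongs to the methyl member.

How often such an estimate holds was counted on some computed cases of the class; for further cases it may hold less often.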